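`CS(=O)(=O)[N:7]=[N+:5]=[N-:9].CO[C:3](OC)=[CH2:8]`

The bonds we have to make are N7-C8 and N9-C3, and this is the reaction that makes them: `CS(=O)(=O)[N:7]=[N+:5]=[N-:9].CO[C:3](OC)=[CH2:8]>>CO[C:3]1(OC)[N:9]=[N:5][N:7](S(C)(=O)=O)[CH2:8]1`. In the same step, C8-C3 drops to a single bond, and N7-N5 drops to a single bond. On one partner, N7 carries the methylsulfonyl group and N9 stands at the open end of the nitrogen chain. On the other, C3 carries both methoxy groups and C8 is a methylene end. The product, `CO[C:3]1(OC)[CH2:8][N:7](S(C)(=O)=O)[N:5]=[N:9]1`, is a ring of five atoms: N7, N5, N9, C3 and C8.

As drawn, from left to right, this step is a 1,3-dipolar cycloaddition of an azide to an alkene.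

Now, how high is this step? And when we say "the barrier" of this one saddle point, which number do we mean? Each kind of energy hands us its own, so let us walk through them in turn, starting from the bare electronic energy.

Before any energy goes on the board, let us agree on terms: unless the sentence names something else, read every energy as electronic energy at ωB97M-V/def2-TZVP on geometries from B3LYP-D3(BJ)/def2-SVP in the gas phase and every barrier as measured from the separated molecules. For the bare climb, the calculation gives a 27.6 kcal/mol barrier in electronic energy above the separated molecules at ωB97M-V/def2-TZVP//B3LYP-D3(BJ)/def2-SVP in the gas phase.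

Where do we stand once the zero-point energy enters? We stand at a 28.5 kcal/mol barrier in electronic energy with zero-point energy above the separated molecules at ωB97M-V/def2-TZVP//B3LYP-D3(BJ)/def2-SVP in the gas phase. Alongside, at B3LYP-D3(BJ)/def2-SVP in the gas phase, electronic energy with zero-point energy in place of electronic energy moves the barrier, counted from the separated molecules, by 0.9 kcal/mol: the two values count as about the same.

By the enthalpy of activation we mean the heat taken up at constant pressure in going from the separated molecules to the saddle point. For this step we write down a 27.9 kcal/mol barrier in enthalpy above the separated molecules at ωB97M-V/def2-TZVP//B3LYP-D3(BJ)/def2-SVP in the gas phase. Alongside, at B3LYP-D3(BJ)/def2-SVP in the gas phase, enthalpy in place of electronic energy moves the barrier, counted from the separated molecules, by 0.3 kcal/mol: the two values count as about the same.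

What happens when we go over to free energy? The saddle point now carries a 41.8 kcal/mol barrier in free energy (harmonic, 1 atm) above the separated molecules at ωB97M-V/def2-TZVP//B3LYP-D3(BJ)/def2-SVP in the gas phase. Beside that entry we can set a shift: at B3LYP-D3(BJ)/def2-SVP in the gas phase, free energy (harmonic, 1 atm) in place of electronic energy raises the barrier, counted from the separated molecules, by 14.2 kcal/mol.

How much hangs on the low modes? With those modes handled anew, the climb comes out as a 42.2 kcal/mol barrier in free energy (low modes after Grimme, 1 atm) above the separated molecules at ωB97M-V/def2-TZVP//B3LYP-D3(BJ)/def2-SVP in the gas phase. Beside it goes this shift: at B3LYP-D3(BJ)/def2-SVP in the gas phase, free energy (low modes after Grimme, 1 atm) in place of electronic energy raises the barrier, counted from the separated molecules, by 14.6 kcal/mol.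

And the standard state? For the other standard state, the climb comes out as a 39.9 kcal/mol barrier in free energy (harmonic, 1 M) above the separated molecules at ωB97M-V/def2-TZVP//B3LYP-D3(BJ)/def2-SVP in the gas phase. Its shift stands beside it: at B3LYP-D3(BJ)/def2-SVP in the gas phase, free energy (harmonic, 1 M) in place of electronic energy raises the barrier, counted from the separated molecules, by 12.3 kcal/mol. With both changes in place, we write a 40.3 kcal/mol barrier in free energy (low modes after Grimme, 1 M) above the separated molecules at ωB97M-V/def2-TZVP//B3LYP-D3(BJ)/def2-SVP in the gas phase. The last shift on our board completes the column: at B3LYP-D3(BJ)/def2-SVP in the gas phase, free energy (low modes after Grimme, 1 M) in place of electronic energy raises the barrier, counted from the separated molecules, by 12.7 kcal/mol.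

Where does the step lead? The step ends with a -22.8 kcal/mol reaction energy in electronic energy between the minima at the two ends of the path at ωB97M-V/def2-TZVP//B3LYP-D3(BJ)/def2-SVP in the gas phase. It also carries a -17.0 kcal/mol reaction energy in electronic energy between the minima at the two ends of the path at B3LYP-D3(BJ)/def2-SVP in the gas phase.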